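In `O=[C:7]=[C:1](Cl)Cl.C1COC(C[C:2]#[CH:3])O1>>O=[C:7]1[C:1](Cl)(Cl)[C:2](CC2OCCO2)=[CH:3]1`, two new bonds have to be made: C1-C2 and C7-C3. No drawn bond breaks. C1-C7 drops to a single bond, and C3-C2, a triple bond in the alkyne, becomes a double bond. C1 carries both chlorine atoms, C7 the oxygen atom and C3 its hydrogen atom, while C2 carries the methylene group bonded to the five-membered ring with two oxygen atoms. As drawn, from left to right, this step is a [2+2] cycloaddition of a ketene with an alkyne to a cyclobutenone.

How high is the barrier to this step, and what does its number stand for once the kind of energy and the starting point of the count are named? Both questions concern one and the same saddle point.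

Unless something else is named, an energy here is an electronic energy at ωB97M-V/def2-TZVP on geometries from B3LYP-D3(BJ)/def2-SVP in the gas phase and a barrier is counted from the separated molecules. In that convention the step carries an 11.1 kcal/mol barrier in electronic energy above the separated molecules at ωB97M-V/def2-TZVP//B3LYP-D3(BJ)/def2-SVP in the gas phase.

Now the kind of energy can be varied, one term at a time. Next in the sequence comes an 11.4 kcal/mol barrier in electronic energy with zero-point energy above the separated molecules at ωB97M-V/def2-TZVP//B3LYP-D3(BJ)/def2-SVP in the gas phase. The thermal term then brings an 11.1 kcal/mol barrier in enthalpy above the separated molecules at ωB97M-V/def2-TZVP//B3LYP-D3(BJ)/def2-SVP in the gas phase. The following entry in the sequence is a 24.1 kcal/mol barrier in free energy (harmonic, 1 atm) above the separated molecules at ωB97M-V/def2-TZVP//B3LYP-D3(BJ)/def2-SVP in the gas phase. A separate treatment of the soft vibrations gives a 25.0 kcal/mol barrier in free energy (low modes after Grimme, 1 atm) above the separated molecules at ωB97M-V/def2-TZVP//B3LYP-D3(BJ)/def2-SVP in the gas phase. The standard state of a free energy for dissolved species is a reference concentration, whereas for a gas it is a reference pressure. With that reference, the two treatments give a 22.3 kcal/mol barrier in free energy (harmonic, 1 M) above the separated molecules at ωB97M-V/def2-TZVP//B3LYP-D3(BJ)/def2-SVP in the gas phase and a 23.1 kcal/mol barrier in free energy (low modes after Grimme, 1 M) above the separated molecules at ωB97M-V/def2-TZVP//B3LYP-D3(BJ)/def2-SVP in the gas phase.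

All of these values share one zero. What happens when the count starts elsewhere? The two partners also form a complex at the reactant end of the path, and that minimum is a second zero. From this second zero the calculation finds a 16.5 kcal/mol barrier in electronic energy above the complex of the two partners at ωB97M-V/def2-TZVP//B3LYP-D3(BJ)/def2-SVP in the gas phase. The corresponding entry for the last treatment above is a 17.8 kcal/mol barrier in free energy (low modes after Grimme, 1 M) above the complex of the two partners at ωB97M-V/def2-TZVP//B3LYP-D3(BJ)/def2-SVP in the gas phase. As for the spacing of the two zeros, counted from the complex of the two partners the barrier in electronic energy at B3LYP-D3(BJ)/def2-SVP in the gas phase is 8.0 kcal/mol higher than counted from the separated molecules. Keep basis-set superposition in mind: with a double-zeta basis, partners that sit close use each other's basis functions, so the complex and the saddle point both come out a few kcal/mol too low relative to the separated molecules.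

The product `O=C1C=C(CC2OCCO2)C1(Cl)Cl` holds a four-membered carbon ring. The step delivers a reaction energy of -51.7 kcal/mol in electronic energy between the minima at the two ends of the path at ωB97M-V/def2-TZVP//B3LYP-D3(BJ)/def2-SVP in the gas phase. The geometry optimisation gives a reaction energy of -53.0 kcal/mol in electronic energy between the minima at the two ends of the path at B3LYP-D3(BJ)/def2-SVP in the gas phase.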